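Here is the step, with nothing but the structures on the page: `CC[C:3](=[O:6])/[C:7](COC)=[C:9](/C)[O:8][SiH3:5]>>CC/[C:3]([O:6][SiH3:5])=[C:7](\COC)[C:9](C)=[O:8]`. The forecaster reasoned that the two ends of this migration would be chemically almost equivalent.

The step drawn here, read from left to right, is a 1,5-shift of a silyl group between the two oxygens of a silyl enol ether of a 1,3-dicarbonyl compound.

Now read the drawing with me. On the left, silicon sits on O8, and O8 is attached to C9, which carries a methyl group. On the right, silicon sits on O6, and O6 is attached to C3, which carries an ethyl group. The methoxymethyl group stands on C7 on both sides. What has to change? O6-Si5 forms and O8-Si5 breaks. Along the backbone, O6-C3 drops to a single bond, C3-C7 rises to a double bond, C7-C9 drops to a single bond and C9-O8 rises to a double bond.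

So what should the transition state look like? The forecaster pictured a cyclic arrangement with silicon bound to both oxygens at once. The transition state should then be central, with the two silicon-oxygen distances almost equal. And the distances themselves? The forecaster expected both to be stretched beyond the normal single-bond value. The forecaster reasoned that the forming bond would be a little longer than the breaking one, since the oxygen on the ethyl side should be marginally more encumbered. How high a climb should you allow for? The forecaster thought that silicon would tolerate this hypervalent arrangement well. It reasoned that the concerted path should cost less than a bond cleavage would need.

Now open the calculation. The saddle point has a single imaginary frequency of 234i cm-1. What does that mode do? Of the stretching of the two forming and breaking bonds in the imaginary mode, O6-Si5 makes up 50%, and of the stretching of the two forming and breaking bonds in the imaginary mode, O8-Si5 makes up 50%.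

Next, the distances, beginning from the two ends of the path. You begin with O8-Si5 measuring 1.74 Å at the reactant end of the path and you finish with O6-Si5 measuring 1.73 Å at the product end of the path. Between those ends, the optimised structure has O6-Si5 measuring 1.89 Å at the transition state. The forecast of 2.00 Å for O6-Si5 came out 0.11 Å too long, which counts as a hit. At the other oxygen you find O8-Si5 measuring 1.89 Å. The forecast of 1.96 Å for O8-Si5 came out 0.07 Å too long, which counts as a hit. Set side by side, O6-Si5 at the transition state, 1.89 Å, and O8-Si5, 1.89 Å, are about the same.

Before any talk of how far the bonds have come, one convention: bond orders are Wiberg bond orders in the IAO basis and charges are IAO charges, at B3LYP-D3(BJ)/def2-SVP. Where does the charge sit? The path opens with -0.44 e on O6 at the reactant end of the path, -0.52 e on O8 and 0.86 e on Si5. The same three atoms then carry -0.47 e on O6 at the transition state, -0.47 e on O8 and 0.85 e on Si5.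

Turn to the silicon bonds, which show an O6-Si5 bond order of 0.47 and an O8-Si5 bond order of 0.47. The backbone carries a C3-C7 bond order of 1.34 and an O6-C3 bond order of 1.38. The remaining two backbone bonds have a C7-C9 bond order of 1.32 and a C9-O8 bond order of 1.40. How far along is that? O6-Si5 has made 58% of its change in bond order, and O8-Si5 has made 42% of its change in bond order. On average the two forming and breaking bonds stand at 50% of their change in bond order, and the step has a synchronicity of 0.84 at the transition state. The blind forecast that the transition state would be central holds: the saddle point is central.

Only now do you need the energies. Energies are given in electronic energy at ωB97M-V/def2-TZVP//B3LYP-D3(BJ)/def2-SVP in the gas phase, unless something else is named, and a barrier is counted from the reactant at its lowest located minimum. Do the two sides differ? Across the whole step the calculation arrives at a reaction energy in electronic energy between the separate, relaxed molecules of the two sides at ωB97M-V/def2-TZVP//B3LYP-D3(BJ)/def2-SVP in the gas phase that comes to -0.7 kcal/mol. And the climb itself? The crossing comes with a barrier of 3.0 kcal/mol in electronic energy above the reactant at its lowest located minimum at ωB97M-V/def2-TZVP//B3LYP-D3(BJ)/def2-SVP in the gas phase. The blind forecast of 17.0 kcal/mol for the barrier in electronic energy above the reactant at its lowest located minimum at ωB97M-V/def2-TZVP//B3LYP-D3(BJ)/def2-SVP in the gas phase came out 14.0 kcal/mol too high.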